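Notes for later, one step as drawn: `C1[C@H](n2c3ncccc3c(c2)S(c2n3ccsc3n[c:3]2[Cl:8])(=O)=O)CCN1C.[n-:4]1nccc1>>S(c1n2ccsc2n[c:3]1-[n:4]1nccc1)(c1c2c(n([C@@H]3CCN(C3)C)c1)nccc2)(=O)=O.[Cl-:8]`

Looking at these structures, the forecaster reasoned that the sulfonyl group beside C3 should be the main activator, since charge reaching the neighbouring carbon could spread toward the sulfur. It thought the ring nitrogen next to C3 could accept charge as well. Against this, the forecaster judged the fairly electron-rich five-membered ring to be a poorer acceptor than a nitro-substituted benzene. It assumed that chloride would be a good leaving group. It expected a transition state like a shallow adduct, with N4 largely bound and the carbon-chlorine bond moderately stretched. The forecaster thought the delocalised pyrazolide less eager than an alkoxide. The forecaster reasoned that in the gas phase charge would move from a compact anion into the large, polarisable substrate. It expected a cost too, for giving up the favourable contact of the two partners and for disturbing the aromatic ring at C3. From these terms the forecaster inferred a value for the free energy barrier. The forecaster pictured a length for each changing bond at the saddle point, with C3-N4 clearly longer than a finished bond and C3-Cl8 stretched beyond its reactant length.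

The change drawn is an attack of an anionic nucleophile on an aromatic carbon that bears a halogen.

The source of the geometries and energies is a neural network potential, OrbMol v2.

The measure is gas-phase free energy (low modes after Grimme, 298 K, 1 atm), from the complex of the two partners.

Overall the step comes with a reaction energy of -15.9 kcal/mol between the minima at either end, where the products stay together as one complex. How high is the climb? This step has a barrier that comes to 30.1 kcal/mol. The blind guess of 13.0 kcal/mol for the barrier proved 17.1 kcal/mol too low. The start is one located arrangement of the partners, in one conformer, which need not be the lowest.

Now the two bonds, C3-N4 forming and C3-Cl8 breaking. GFN2-xTB provided both the charges and the Wiberg bond orders.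

Turning to the new bond, the calculation gives C3-N4 of length 1.41 Å at the path's end. Beside that stands C3-N4 measuring 1.91 Å at the saddle point, with a C3-N4 bond order of 0.43. The guess of 1.90 Å for C3-N4 lay 0.01 Å too short.

For the carbon-chlorine bond, the reactant side has C3-Cl8 measuring 1.71 Å at the reactant end of the path. Next to that stands C3-Cl8 measuring 1.76 Å at the saddle, with a C3-Cl8 bond order of 0.93. The forecast of 2.12 Å for C3-Cl8 ended up 0.36 Å too long. The potential aims to copy ωB97M-V/def2-TZVPD. To match DFT on like steps, the energy of the saddle point was lowered by three tenths of a kcal/mol.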